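How much does it cost to go from the left side to the right side of `CO[B-:2](OC)([c:1]1ccncc1)[N:7](C)[Cl:9]>>CO[B:2](OC)[N:7](C)[c:1]1ccncc1.[Cl-:9]`, and what does the transition state look like?

The forecaster's first thought was that the carbon-boron bond would act as the nucleophile and the nitrogen-chlorine bond as the leaving group. The step drawn here, read from left to right, is a shift of carbon from boron to nitrogen with loss of chloride.

Let us read the structures slowly. On the left, B2 carries a formal negative charge and holds two methoxy groups, N7 and C1 of the six-membered pyridine ring. N7 carries a methyl group and Cl9. On the right, C1 sits on N7, B2 keeps its two methoxy groups and N7, and chloride stands alone. So C1-N7 forms, while C1-B2 and N7-Cl9 break.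

Now follow the forecast. The forecaster expected the two methoxy groups to ease the loosening of C1-B2 by donating into the emptying boron orbital. It reasoned that the ring nitrogen would make this ring a poorer migrating group than plain phenyl, and that this would raise the barrier somewhat. The forecaster expected chloride to leave well, with the continuum solvent stabilizing the departing anion. The forecaster reasoned that releasing a charged leaving group into a polar medium should make the step strongly downhill, and that the transition state should come early. At that point C1-B2 should be only modestly stretched, and C1-N7 should still be long. The nitrogen-chlorine bond should be only partly broken. The forecaster weighed the poor migrating ring against the good leaving group and the methoxy groups to settle on its barrier.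

Now we can turn to the calculation, taking the bond to boron to begin with. The reactant has C1-B2 measuring 1.66 Å at the reactant end of the path, and the saddle point has C1-B2 measuring 1.77 Å at the transition state. The forecast of 1.82 Å for C1-B2 is 0.05 Å longer than the calculated value and counts as a hit.

Next comes the new bond to nitrogen. The product has C1-N7 measuring 1.38 Å at the product end of the path, and the saddle point has C1-N7 measuring 2.19 Å at the transition state. The forecast of 2.05 Å for C1-N7 is 0.14 Å shorter than the calculated value and counts as a hit.

At the chlorine end, the computed path runs from N7-Cl9 measuring 1.81 Å at the reactant end of the path to N7-Cl9 measuring 2.38 Å at the transition state.

How high is that saddle point? Energies are given in electronic energy at ωB97M-V/def2-TZVP//B3LYP-D3(BJ)/ma-def2-SVP (with p functions on hydrogen) in a conductor-like polarizable continuum model of tetrahydrofuran and a barrier is counted from the reactant at its lowest located minimum, unless something else is named; the geometries were optimised in that medium too. The calculation puts the climb at a barrier of 24.3 kcal/mol at ωB97M-V/def2-TZVP//B3LYP-D3(BJ)/ma-def2-SVP (with p functions on hydrogen) in a conductor-like polarizable continuum model of tetrahydrofuran, in electronic energy, above the reactant at its lowest located minimum. The blind forecast of 15.0 kcal/mol for the barrier in electronic energy above the reactant at its lowest located minimum at ωB97M-V/def2-TZVP//B3LYP-D3(BJ)/ma-def2-SVP (with p functions on hydrogen) in a conductor-like polarizable continuum model of tetrahydrofuran lies 9.3 kcal/mol under the calculated value.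

That leaves the look of the saddle point, and here the bond orders are of Wiberg's kind, in the IAO basis and the charges are IAO charges, at B3LYP-D3(BJ)/ma-def2-SVP (with p functions on hydrogen). The optimised structure has a bond order of 0.27 for C1-N7 at the transition state, a bond order of 0.59 for C1-B2 and a bond order of 0.39 for N7-Cl9. The bond order of N7-Cl9 at the transition state, 0.39, is smaller than that of C1-B2, 0.59.

Look at the charges on the two atoms of the breaking bond to chlorine. The reactant has Cl9 with a charge of -0.12 e at the reactant end of the path, and the saddle point has Cl9 with a charge of -0.63 e at the transition state. On the nitrogen side, the reactant has N7 with a charge of -0.36 e at the reactant end of the path, and the saddle point has N7 with a charge of -0.23 e at the transition state.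

Now take each bond's progress in turn. C1-N7 has made 22% of its change in bond order, and C1-B2 has made 30% of its change in bond order. N7-Cl9 has made 58% of its change in bond order. Put side by side, N7-Cl9 is further along than C1-N7 at the transition state, and N7-Cl9 is further along than C1-B2 at the transition state. The three forming and breaking bonds have made 36% of their change in bond order on average at the transition state. The blind forecast that the transition state would be early holds: the saddle point is early.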